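On seeing the structures, the forecaster thought of two acyl groups trading places across a nitrogen-nitrogen bond. The starting molecule is `CN(C=O)NC(=O)O`, the outcome `CN(NC=O)C(=O)O`, and the labelled reaction is `C[N:8]([CH:3]=O)[NH:9][C:4](=O)O>>C[N:8]([C:4](=O)O)[NH:9][CH:3]=O`. The formyl carbon C3 sits on the methyl-bearing N8 and the carboxyl carbon C4 on N9. N8-C4 forms and N9-C3 forms, while N9-C4 breaks and N8-C3 breaks; the four reacting atoms make a ring of four at the saddle point.

The forecaster pictured both carbons bridging the two nitrogens at once, each expected to be partly bonded to both. It reasoned that the two ends of the path carry the same groups merely swapped, so that they should lie close in energy and the saddle point should stand midway. The forecaster argued that each carbon would give up part of its amide conjugation while bridging. It thought that spanning the nitrogen-nitrogen bond with two trigonal carbons would be costly, and that no helper group could open a route through a tetrahedral intermediate. The forecaster concluded that the barrier should be very high, and that N8-C3 and N8-C4 should both be stretched alike at the saddle point.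

What has to be known before anything else? Whether the located structure is a true saddle point: the frequency analysis returns a single imaginary frequency of 280i cm-1. Which bond carries that motion? Here of the stretching of the four forming and breaking bonds in the imaginary mode, N9-C4 makes up 91%.

How long are the two bonds to N8? The optimised saddle point has N8-C4 measuring 1.47 Å at the transition state. On that distance, the forecast of 1.95 Å for N8-C4 was 0.48 Å too long. Its partner on the same nitrogen starts as N8-C3 measuring 1.38 Å at the reactant end of the path, and the saddle point shows N8-C3 measuring 1.50 Å at the transition state. The forecast of 1.95 Å for N8-C3 was 0.45 Å too long. What of the two bonds to N9? There N9-C3 at the transition state, 2.33 Å, is longer than N9-C4, 2.01 Å.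

Lengths alone do not say how far a bond has changed, and a convention is needed: bond orders are Wiberg bond orders in the IAO basis and charges are IAO charges, at B3LYP-D3(BJ)/def2-SVP. For the forming pair, N8-C4 has covered 74% of the way to its product bond order at the transition state, whereas N9-C3 has covered 3% of the way to its product bond order. For the breaking pair, N9-C4 has covered 72% of the way to its product bond order, and N8-C3 has covered 27% of the way to its product bond order. The forecast that both carbons would bridge the nitrogens at once does not hold: C3 has barely begun to bond to N9. Where does N9 stand in charge? It carries -0.27 e on N9 at the reactant end of the path and -0.61 e on N9 at the transition state. As a single figure for the four bonds, on average the four forming and breaking bonds stand at 44% of their change in bond order. Regarding the place of the saddle point along the path, the blind forecast that the transition state would be central holds: this is a central transition state.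

How high is the climb? A convention comes in once more: energies are given in electronic energy at ωB97M-V/def2-TZVP//B3LYP-D3(BJ)/def2-SVP in the gas phase, unless something else is named, and a barrier is counted from the minimum at the reactant end of the path. Between the two isomers the computation returns a reaction energy of 1.8 kcal/mol in electronic energy between the minima at the two ends of the path at ωB97M-V/def2-TZVP//B3LYP-D3(BJ)/def2-SVP in the gas phase. Does the height depend on the functional? One check gives a barrier of 71.4 kcal/mol in electronic energy above the minimum at the reactant end of the path at M06-2X/def2-TZVP//B3LYP-D3(BJ)/def2-SVP in the gas phase. The reference value is a barrier of 71.2 kcal/mol in electronic energy above the minimum at the reactant end of the path at ωB97M-V/def2-TZVP//B3LYP-D3(BJ)/def2-SVP in the gas phase. Against that height, the blind forecast of 55.0 kcal/mol for the barrier in electronic energy above the minimum at the reactant end of the path at ωB97M-V/def2-TZVP//B3LYP-D3(BJ)/def2-SVP in the gas phase was 16.2 kcal/mol too low.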